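How high is the barrier for this copper hydride and its alkene? Before any figure, look at the drawing with me: `[CuH:4]<-1(<-[CH:3](CN2CC[C@@H]3c4ccccc4[C@H](C2)C3)=[CH2:1]1)<-[C]1N(C=CN1c1c(cccc1C)C)c1c(C)cccc1C>>[Cu:4]([CH2:1][CH2:3]CN1CC[C@@H]2c3ccccc3[C@H](C1)C2)<-[C]1N(c2c(cccc2C)C)C=CN1c1c(C)cccc1C`. The step is an insertion of an alkene into a copper-hydrogen bond that leaves copper on the end carbon. Now read what sits on the metal. Cu4 carries the hydride H4 and holds the alkene C3-C1 side-on, with C1 as the end carbon of that alkene and C3 as the inner one. In the starting complex Cu4 carries a dixylyl imidazolylidene carbene. Its five-membered ring has a nitrogen on each side of the carbon bound to Cu4, and an aryl ring sits on each of those nitrogens. That ligand appears unchanged on both sides of the drawing. C3 also carries a methylene group bonded to the nitrogen of a bridged ring system with a fused benzene ring, and this whole group appears unchanged on both sides too. Next, find the atoms that move. In the drawing C3-H4 forms while Cu4-H4 and Cu4-C3 break. Cu4-C1 and C3-C1 appear on both sides of the drawing. Geometries and energies rest on the neural network potential OrbMol v2; the potential was trained to reproduce ωB97M-V/def2-TZVPD, and a small network, taught at that level on copper hydride insertions that leave copper on the inner carbon and on like steps at other metals, but on none that leave copper on the end carbon, corrected both geometries and energies.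

Now for what the drawing leaves open. Which way round does the alkene add? The direction of addition was set by the drawing and not chosen by the calculation, and the direction with Cu4 on C3 is not covered here. Does the hydride reach this alkene before any other group of the molecule? Whether the hydride would take another group of the molecule first was not examined. And which spin state applies? The complex was taken as a singlet at all three points.

With those questions settled, let the lengths tell the shape, beginning at the metal. In the starting form Cu4-H4 is 1.57 Å, at the top of the barrier 1.62 Å. Cu4-C3 is 2.04 Å both in the starting form and at the top of the barrier. Turn then to the alkene itself. C3-C1 runs from 1.38 Å in the starting form to 1.44 Å at the top of the barrier. Now look at the bond being made. At the top of the barrier C3-H4 stands at 1.59 Å. No bond lengths are given for the end, as too few were checked.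

Last come the energies, which answer your question. Barriers are counted from the starting minimum, as gas-phase electronic energy. This step takes a climb of 16.1 kcal/mol to the saddle point. The barrier belongs to a single initial conformer. Counted from the start, the final form is 16.5 kcal/mol lower. The final form then faces a return barrier of 32.6 kcal/mol. Zero-point energy is not part of the electronic energies, and a hydrogen moves in this step.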